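`Cl[C:6]#[N+:2][O-:4].CN(C)C(=O)[C:8]#[N:9]`

How do these two molecules join, and how high is the barrier to their joining?

Look at the ring of five reacting atoms at the saddle point, C6, N2, O4, C8 and N9, and find each of them in the reaction as drawn: `Cl[C:6]#[N+:2][O-:4].CN(C)C(=O)[C:8]#[N:9]>>CN(C)C(=O)[c:8]1[o:4][n:2][c:6](Cl)[n:9]1`.

The step drawn here, read from left to right, is a 1,3-dipolar cycloaddition of a nitrile oxide to a nitrile.

Take the nitrile oxide. Its carbon, C6, bears a chlorine atom and is joined by a triple bond to N2. N2 carries a formal positive charge and is joined to O4. O4 carries a formal negative charge and has no other neighbour. Read along the chain of three atoms, and C6 and O4 stand at its two ends.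

Now take the nitrile. Its carbon, C8, is joined by a triple bond to N9, and N9 has no other neighbour. C8 also bears the carbonyl carbon of a dimethylamide group, whose nitrogen carries two methyl groups. No bond of that group changes in the drawn reaction.

Pair the ends of the chain with the two atoms of the nitrile. C6 meets N9, and the C6-N9 bond forms. O4 meets C8, and the O4-C8 bond forms. Two bonds form in this one step, and no atom of either molecule is lost. The triple bond C6-N2 drops to a double bond. The triple bond N9-C8 drops to a double bond. N2 and O4 are drawn with a single bond on both sides of the arrow.

The product is a ring of five atoms, with one oxygen and two nitrogens in it; C6 bears the chlorine, C8 bears the dimethylamide group, and N2 and O4 carry no formal charge.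

B3LYP-D3(BJ)/def2-SVP, gas phase, for energies, geometries and harmonic frequencies alike; in this class two molecules meet at the saddle point, and both barriers count from the separated molecules.

The energy that vibrations keep at absolute zero, the zero-point energy, differs between starting point and saddle point: that difference is added.

A correction of +0.7 kcal/mol leads from 5.1 kcal/mol in electronic energy to 5.8 kcal/mol with zero-point energy.

Four in five of 56 counted reactions of the class show a correction from +0.4 kcal/mol to +1.2 kcal/mol, median +0.7 kcal/mol.

A margin of 0.5 kcal/mol around the electronic barrier plus 0.7 kcal/mol took in at least four in five of these reactions: keep it for a further reaction.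

5.1 kcal/mol plus 0.7 kcal/mol makes 5.8 kcal/mol; computed: 5.8 kcal/mol; the gap, 0.0 kcal/mol, lies inside the margin.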